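Student: When this diene rearranges, what happens to the bonds along the way, and how high is the climb?

Start with what the drawing of `CC[C@H:5]([CH2:9][CH:3]=[CH2:2])[CH:4]=[CH2:1]` shows. C5 is a stereocentre carrying four different things: a hydrogen, an ethyl group, the vinyl group made of C4 and C1, and the methylene C9. C9 in turn is joined to C3, and C3 is doubly bonded to the terminal methylene C2. So two terminal alkenes hang from the two ends of the single bond C9-C5, and the chain C1, C4, C5, C9, C3, C2 counts six carbon atoms.

Now compare with the product, `CC/[CH:5]=[CH:4]\[CH2:1][CH2:2][CH:3]=[CH2:9]`. The bond C2-C1 forms between the two alkene ends. The bond C9-C5 breaks. C2-C3 drops to a single bond and C4-C1 drops to a single bond. C3-C9 rises to a double bond, and C5-C4 rises to a double bond that now carries the ethyl group on C5. The stereocentre is gone, and the new inner alkene has its two chain substituents on the same side. In the transition state the six reacting atoms form a ring, and the calculation finds it as a chair.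

That leaves the questions the drawing cannot answer. Where on the path does the transition state lie? Do the bonds change in one go or in separate stages? How high is the barrier?

Two conventions are needed for what comes next: bond orders are Wiberg bond orders in the IAO basis, and what follows is electronic energy at B3LYP-D3(BJ)/def2-SVP in the gas phase wherever nothing else is named, with each barrier counted from the minimum at the reactant end of the path.

Walk the path from the reactant end and keep your eye on the two sigma bonds, the one to be made and the one to be given up. The calculation finds that at 5% of the stretch of the path in which the bonds change the electronic energy at B3LYP-D3(BJ)/def2-SVP in the gas phase is 12.0 kcal/mol above the minimum at the reactant end of the path, with C2-C1 at 2.55 Å (bond order 0.07), C9-C5 at 1.63 Å (0.91).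

Next, look for the top. According to the calculation, the transition state lies at 50% of the stretch of the path in which the bonds change, and judged by how far the bond changes have come, the transition state is central. The calculation gives a 31.7 kcal/mol barrier in electronic energy above the minimum at the reactant end of the path at B3LYP-D3(BJ)/def2-SVP in the gas phase. On the same geometries, the second method gives a 37.9 kcal/mol barrier in electronic energy above the minimum at the reactant end of the path at ωB97M-V/def2-TZVP//B3LYP-D3(BJ)/def2-SVP in the gas phase.

As for the course of the bond changes, along the path the bonds change in one stage. For each sigma bond the calculation marks a midpoint: C2-C1 is half changed at 52% of the stretch of the path in which the bonds change, and C9-C5 is half changed at 48% of that stretch.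

Finally, go on to the product end and look at the same two distances again, now with the roles of the two bonds exchanged in the drawing. There the calculation finds that at 96% of the stretch of the path in which the bonds change the electronic energy at B3LYP-D3(BJ)/def2-SVP in the gas phase is 11.7 kcal/mol above the minimum at the reactant end of the path, with C2-C1 at 1.62 Å (bond order 0.92), C9-C5 at 2.56 Å (0.06).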